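Which bonds are new and which are gone in the step `C/[N:7]=[C:5](\c1ccc(Cl)cc1)[O:3][c:2]1ccccc1>>C[N:7]([C:5](c1ccc(Cl)cc1)=[O:3])[c:2]1ccccc1`, and what sits at its reacting atoms?

In the reactant, C2 is the ring carbon of a phenyl group and carries O3, while C5 carries O3, a benzene ring with chlorine para to the point of attachment, and N7 through a double bond; the other partner of N7 is a methyl group. The step drawn here, read from left to right, is a Chapman rearrangement.

The molecule on the left is an aryl imidate. Its phenyl group is tied through O3 to C5, and the atoms C2, O3, C5 and N7 form an open chain of four atoms, with the double bond at the nitrogen end. The molecule on the right is an amide. Its nitrogen N7 has three carbon partners: the methyl carbon, C2 of the phenyl group, and C5. Its carbon C5 bears the chlorinated ring and the carbonyl oxygen O3. Both structures contain the same atoms, and neither shows a formal charge.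

The new bond on the product side is C2-N7, which joins the two ends of the chain. The bond C2-O3 breaks and is absent from the product. Between the same four atoms, O3-C5 rises to a double bond, and C5-N7 drops to a single bond. On the left O3 has two partners, C2 and C5; on the right C5 is its sole partner.

Only the level of the energy changes: the geometries are those of B3LYP-D3(BJ)/def2-SVP; the comparison is of electronic energies in the gas phase; reaction energies are differences between the reactant and the product, each at its lowest located minimum. The reaction energy of this step is -19.2 kcal/mol at M06-2X/def2-TZVP, -20.4 kcal/mol at ωB97M-V/def2-TZVP; that is a shift of -1.2 kcal/mol. Over 151 counted steps of this class, the shift has its median at -1.2 kcal/mol; -1.7 kcal/mol to -0.7 kcal/mol holds eight of ten; this step, one of those counted, lies inside that span. On a further step of the class, the class's rule gives its reaction energy at ωB97M-V/def2-TZVP as the one at M06-2X/def2-TZVP less 1.2 kcal/mol, usually to within 0.5 kcal/mol (how far the span above reaches from its median); the margin is on the shift between the two levels alone, not on how accurate either level is. On this step -19.2 kcal/mol less 1.2 kcal/mol gives -20.4 kcal/mol, which is the value computed at ωB97M-V/def2-TZVP to the tenth.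

How often such an estimate holds was counted on some computed cases of the class; for further cases it may hold less often.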